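Let us put both partners on the board and read them slowly. The first is `CC(=O)[N-:9][N+:4](C)=[CH2:1]`. C1 is a terminal methylene carbon, doubly bonded to N4, which carries a methyl group and the formal positive charge. N4 is joined to N9, which carries the formal negative charge and an acetyl group. So the three reacting atoms of this partner run C1, N4, N9, with a carbonyl group right next to N9.

The second partner is `C=CC[CH:3]=[CH2:6]`. It has two terminal double bonds linked by one methylene group. We label the alkene that reacts: C6 is its terminal methylene carbon, and C3 is the inner carbon, which bears the allyl chain. The other alkene stays as it is drawn.

The product is `C=CC[C@H:3]1[N:9](C(C)=O)[N:4](C)[CH2:1][CH2:6]1`. We see a five-membered ring made of two nitrogens and three carbons. C1-C6 forms, and N9-C3 forms. C1-N4 drops to a single bond, and C6-C3 drops to a single bond. The formal charges on the two nitrogens are gone in the product, the acetyl group stays on N9, the methyl group stays on N4, and C3 becomes a stereocentre that holds the allyl chain. The transition state that we follow has the endo shape.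

What do we want to know? Where on the path does the transition state lie? How long are the two forming bonds there, and which of them has come further? Does the path run through one stage or through several? How high is the barrier?

Two conventions go up in the corner of the board. On the words we use for bonds: by bond order is meant the Wiberg bond order in the IAO basis, by charge the IAO charge. On the energies: what follows is electronic energy at B3LYP-D3(BJ)/def2-SVP in the gas phase wherever nothing else is named, with each barrier counted from the complex of the two partners.

Now we walk along the path from the reactant end and stop at the top of the profile, with our eyes on the two gaps, carbon to carbon and nitrogen to carbon. In the calculation, at 42% of the stretch of the path in which the bonds change the electronic energy at B3LYP-D3(BJ)/def2-SVP in the gas phase is 13.0 kcal/mol above the complex of the two partners, with C1-C6 at 2.14 Å (bond order 0.41), N9-C3 at 2.41 Å (0.23). As for the place of the saddle point, the transition state lies at 42% of the stretch of the path in which the bonds change. Judged by how far the bond changes have come, the transition state is early. On the question of the two forming bonds, C1-C6 is further along than N9-C3 at the transition state.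

The height of this point is our barrier. The path's own level yields a barrier in electronic energy above the complex of the two partners at B3LYP-D3(BJ)/def2-SVP in the gas phase that comes to 13.0 kcal/mol. Single points on the same geometries yield a barrier in electronic energy above the complex of the two partners at ωB97M-V/def2-TZVP//B3LYP-D3(BJ)/def2-SVP in the gas phase that comes to 15.8 kcal/mol.

How is the rest of the route built? Computed along the whole coordinate, the path has a single stage.

What remains is to look near the product end, where the ring is closing. There we ask again for the two lengths and their bond orders, and for the energy relative to our starting complex. The optimised path shows that at 97% of the stretch of the path in which the bonds change the electronic energy at B3LYP-D3(BJ)/def2-SVP in the gas phase is 20.3 kcal/mol below the complex of the two partners, with C1-C6 at 1.56 Å (bond order 0.98), N9-C3 at 1.67 Å (0.85).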